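`C[Si](C)(C)[C:7]#[N+:4][O-:3].C[C:5]#[CH:8]`

The ring in which the bonds change has five atoms, C7, N4 and O3 from one molecule and C5 and C8 from the other: `C[Si](C)(C)[C:7]#[N+:4][O-:3].C[C:5]#[CH:8]>>C[Si](C)(C)[c:7]1[n:4][o:3][c:5](C)[cH:8]1`. The molecule on the left is trimethylsilyl nitrile oxide. Its carbon C7 is triple-bonded to N4 and carries the trimethylsilyl group, N4 bears the formal positive charge, and O3, singly bonded to N4, bears the formal negative charge. The molecule on the right is propyne, with a triple bond between C5 and C8. C5 carries the methyl group and C8 carries the terminal hydrogen. Two bonds form as the two molecules meet. C7-C8 forms between the silyl-bearing carbon and the hydrogen-bearing end of the alkyne, and O3-C5 forms between the oxygen and the methyl-bearing carbon. C7-N4 and C8-C5 start as triple bonds and end as ring bonds. The product is an isoxazole, a new ring of five atoms with oxygen and nitrogen side by side. C8 now stands between C7 and C5 and still bears its hydrogen, and O3 now stands between C5 and N4.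

We have computed 42 reactions of this reaction's class ourselves and counted them into a card (a summary in numbers, counted over reactions of one class); as drawn, each of them is a 1,3-dipolar cycloaddition of a nitrile oxide to an alkyne; they all pair a nitrile oxide with a terminal alkyne; for each the path counted is the one that bonds the substituted carbon of the alkyne to the oxygen end of the dipole. Energies are electronic energies at ωB97M-V/def2-TZVP//B3LYP-D3(BJ)/def2-SVP in the gas phase; a barrier counts from the separated molecules. Eight of ten barriers of the card lie between 8.6 kcal/mol and 14.7 kcal/mol; the median is 11.2 kcal/mol. Tried on its own members, each left out in turn, the median of the others misses the calculated barrier by 2.3 kcal/mol on the mean; 50% of these estimates lie within two kcal/mol. Estimated from the other members alone, this reaction's barrier is 11.1 kcal/mol. The calculation on this reaction itself puts the barrier at 20.3 kcal/mol. Among the card's barriers this one lies over the upper end of the span that holds eight of ten. The estimate missed by 9.2 kcal/mol, too low; that is larger than the card's mean error of 2.3 kcal/mol. At the saddle point, the card has C7-C8 between 2.10 Å and 2.21 Å in eight of ten reactions and estimates 2.16 Å; calculated: 2.15 Å; the card has O3-C5 between 2.39 Å and 3.02 Å in eight of ten reactions and estimates 2.68 Å; calculated: 2.33 Å.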